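Start with the bonds in `C=C/[C:9](OC(C)=O)=[CH:4]\[CH:8]=[CH:1]/[CH3:3]>>C=C[C@@H:9](OC(C)=O)/[CH:4]=[CH:8]\[CH:1]=[CH2:3]`: H3-C9 has to be made and H3-C3 has to be broken. H3 begins on C3, the methyl carbon at the far end of the chain, and it ends on C9, the carbon that carries the acetoxy group and the vinyl group. Those two groups stay on C9 from start to finish. The chain between the two carbons runs C3, C1, C8, C4, C9, and its double bonds have to move to make room. As drawn, C3-C1 rises to a double bond and C8-C4 rises to a double bond, while C1-C8 drops to a single bond and C4-C9 drops to a single bond.

As drawn, from left to right, this step is a [1,5]-sigmatropic hydrogen shift.

When I plan a reaction, I like a barrier to be one number in my notebook, but the same saddle point can be quoted in several ways. How high is this pass? Where does the count start? Does the number move when the method or the medium changes?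

Unless something else is named, barriers are counted from the reactant at its lowest located minimum and given in electronic energy, in the gas phase, at ωB97M-V/def2-TZVP//B3LYP-D3(BJ)/def2-SVP. The calculation gives the step a 40.5 kcal/mol barrier above the reactant at its lowest located minimum, in electronic energy at ωB97M-V/def2-TZVP//B3LYP-D3(BJ)/def2-SVP in the gas phase.

The path from the saddle point also runs down to a minimum of its own at the reactant end, and that gives a second place to start counting. That second count comes to a 37.1 kcal/mol barrier above the minimum at the reactant end of the path, in electronic energy at ωB97M-V/def2-TZVP//B3LYP-D3(BJ)/def2-SVP in the gas phase.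

Now keep the structures and change the method. Level after level on the same structures (the saddle point and the minima on both sides, from B3LYP-D3(BJ)/def2-SVP), the barrier in electronic energy above the reactant at its lowest located minimum in the gas phase reads 39.6 kcal/mol at B3LYP-D3(BJ)/def2-SVP, 40.5 kcal/mol at B3LYP-D3(BJ)/def2-TZVP, 40.2 kcal/mol at ωB97X-D/6-311+G(d,p), 41.0 kcal/mol at ωB97X-D/def2-TZVP and 40.5 kcal/mol at ωB97M-V/def2-TZVP.

Each of these values can be set against the one from the method that produced the geometries. Take the same functional with the other basis set: in electronic energy in the gas phase, the change from B3LYP-D3(BJ)/def2-SVP to B3LYP-D3(BJ)/def2-TZVP//B3LYP-D3(BJ)/def2-SVP moves the barrier, counted from the reactant at its lowest located minimum, by 0.9 kcal/mol: the two values count as about the same. Then take the other functional with its Pople-type basis set: in electronic energy in the gas phase, the change from B3LYP-D3(BJ)/def2-SVP to ωB97X-D/6-311+G(d,p)//B3LYP-D3(BJ)/def2-SVP moves the barrier, counted from the reactant at its lowest located minimum, by 0.6 kcal/mol: the two values count as about the same. The same functional with the remaining basis set comes next: in electronic energy in the gas phase, the change from B3LYP-D3(BJ)/def2-SVP to ωB97X-D/def2-TZVP//B3LYP-D3(BJ)/def2-SVP raises the barrier, counted from the reactant at its lowest located minimum, by 1.4 kcal/mol.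

The solvent is the last thing a chemist at the planning stage asks about. With toluene as the medium, the barrier, counted from the reactant at its lowest located minimum, moves by 0.2 kcal/mol on the way from the gas phase into a conductor-like polarizable continuum model of toluene, at B3LYP-D3(BJ)/def2-SVP, in electronic energy: the two values count as about the same. The second model of toluene gives this: the barrier, counted from the reactant at its lowest located minimum, moves by 0.3 kcal/mol on the way from the gas phase into the SMD (solvation model based on density) continuum model of toluene, at B3LYP-D3(BJ)/def2-SVP, in electronic energy: the two values count as about the same. Two more shifts remain. The barrier, counted from the reactant at its lowest located minimum, moves by 0.4 kcal/mol on the way from the gas phase into a conductor-like polarizable continuum model of acetonitrile, at B3LYP-D3(BJ)/def2-SVP, in electronic energy: the two values count as about the same. The barrier, counted from the reactant at its lowest located minimum, moves by 0.5 kcal/mol on the way from the gas phase into the SMD (solvation model based on density) continuum model of acetonitrile, at B3LYP-D3(BJ)/def2-SVP, in electronic energy: the two values count as about the same.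

The step ends at `[CH2:3]=[CH:1]/[CH:8]=[CH:4]\[C@@H:9](C=C)OC(C)=O`, where C9 carries the former H3 and C3 is a methylene end. The step has a 4.6 kcal/mol reaction energy between the minima at the two ends of the path, in electronic energy at B3LYP-D3(BJ)/def2-SVP in the gas phase. It also has a 2.2 kcal/mol reaction energy between the minima at the two ends of the path, in electronic energy at ωB97M-V/def2-TZVP//B3LYP-D3(BJ)/def2-SVP in the gas phase.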